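Look at the step as drawn, `Br[c:4]1o[cH:6][cH:3][cH:2]1.C[C:8](C(=O)C(F)(F)F)=[CH2:1]>>C[C@@:8]1(C(=O)C(F)(F)F)[C@:4]2(Br)O[C@@H:6]([CH:3]=[CH:2]2)[CH2:1]1`, and start with what sits on the reacting atoms. In the bromine-bearing ring, which has five atoms, C4 carries the bromine and C6 a hydrogen, and both are bonded to the ring oxygen. What about the other molecule? C8 carries a methyl group and the trifluoroacetyl group, and C1 is a methylene end, joined to C8 by the double bond. Now read across the arrow. C4-C8 forms and C6-C1 forms, so two new bonds join the molecules, and the ring oxygen ends up as a bridge between C4 and C6. C8-C1 drops to a single bond. In the old ring, C2-C3 rises to a double bond, while C4-C2 and C3-C6 each drop to a single bond. The bromine stays on C4.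

As drawn, from left to right, this step is a Diels-Alder reaction.

The saddle point of this path is exo, with the trifluoroacetyl carbonyl group s-cis to the C8-C1 double bond, and the reacting atoms form a ring of six atoms. Two questions are open. How high does this saddle point stand above the separated molecules? And how much does that figure depend on the method used for the energy?

Begin with the reference value. The level is ωB97M-V/def2-TZVP//B3LYP-D3(BJ)/def2-SVP in the gas phase, the energies are given in electronic energy and a barrier is counted from the separated molecules, unless something else is named. For this step the calculation arrives at a barrier that comes to 19.2 kcal/mol in electronic energy above the separated molecules at ωB97M-V/def2-TZVP//B3LYP-D3(BJ)/def2-SVP in the gas phase.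

Now hold the geometries still and change the method alone. What do the other levels give? The barrier in electronic energy above the separated molecules in the gas phase, always with the saddle point and the minima on both sides as optimised at B3LYP-D3(BJ)/def2-SVP, comes to 12.4 kcal/mol at B3LYP-D3(BJ)/def2-SVP, 22.6 kcal/mol at B3LYP/6-31G(d), 13.3 kcal/mol at PBE0-D3(BJ)/def2-TZVP, 16.4 kcal/mol at ωB97X-D/def2-SVP and 19.2 kcal/mol at ωB97M-V/def2-TZVP. Next, set these against the level that supplied the geometries. Going through them in turn, from B3LYP-D3(BJ)/def2-SVP to B3LYP/6-31G(d)//B3LYP-D3(BJ)/def2-SVP the barrier, counted from the separated molecules, rises by 10.2 kcal/mol; both barriers are in electronic energy in the gas phase. Next, from B3LYP-D3(BJ)/def2-SVP to PBE0-D3(BJ)/def2-TZVP//B3LYP-D3(BJ)/def2-SVP the barrier, counted from the separated molecules, moves by 0.9 kcal/mol: the two values count as about the same; both barriers are in electronic energy in the gas phase. Lastly, from B3LYP-D3(BJ)/def2-SVP to ωB97X-D/def2-SVP//B3LYP-D3(BJ)/def2-SVP the barrier, counted from the separated molecules, rises by 4.0 kcal/mol; both barriers are in electronic energy in the gas phase.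

Where does the step lead? The path shows a -0.7 kcal/mol reaction energy in electronic energy between the minima at the two ends of the path at B3LYP-D3(BJ)/def2-SVP in the gas phase. The same path has a -7.2 kcal/mol reaction energy in electronic energy between the minima at the two ends of the path at ωB97M-V/def2-TZVP//B3LYP-D3(BJ)/def2-SVP in the gas phase.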